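`CC(C)C/[CH:7]=[CH:6]/[CH2:1][SiH:9](C)C>>CC(C)C[C@H:7]([CH:6]=[CH2:1])[SiH:9](C)C`

`C[SiH:9](C)[CH2:1]/[CH:6]=[CH:7]/c1cccc([N+](=O)[O-])c1>>C[SiH:9](C)[C@H:7](c1cccc([N+](=O)[O-])c1)[CH:6]=[CH2:1]`

The two reactions drawn here belong to one class: read from left to right, each is a 1,3-silyl shift of an allylsilane.

The single change between the isobutyl member, drawn first, and the 3-nitrophenyl member, drawn second, is the group on C7. In the isobutyl member that group is a methylene joined to a carbon that bears two methyl groups. In the 3-nitrophenyl member it is a benzene ring joined to C7 through one ring carbon, with a nitro group at the meta position. The rest of the two starting molecules is the same: a trans double bond between C6 and C7, then the methylene carbon C1, and on C1 the silicon atom Si9, which carries one hydrogen and two methyl groups. In both reactions Si9-C7 forms and Si9-C1 breaks, C1-C6 rises to a double bond and C6-C7 drops to a single bond. The changed group sits directly on C7, an atom that gains a bond, the one to Si9. The nitro group of the 3-nitrophenyl member stands further off, out on the ring. The products are again allylsilanes, with Si9 on C7 and a terminal methylene at C1, double-bonded to C6. In each product C7 bears a hydrogen, C6, Si9 and the changed group. That carbon is a stereocentre, drawn as one mirror-image form.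

All barriers here are electronic energies in the gas phase; two barriers that lie 1.0 kcal/mol or less apart count as too close to call; the two barriers have one kind of zero: the reactant at its lowest located minimum; the geometries come from B3LYP-D3(BJ)/def2-SVP for both levels.

At B3LYP/def2-SVP one finds a barrier of 52.9 kcal/mol for the isobutyl member and of 49.7 kcal/mol for the 3-nitrophenyl member, a gap of 3.2 kcal/mol with the 3-nitrophenyl member as the lower.

At B3LYP-D3(BJ)/def2-SVP the calculation gives 51.3 kcal/mol for the isobutyl member and 46.9 kcal/mol for the 3-nitrophenyl member; the 3-nitrophenyl member's is the lower by 4.4 kcal/mol.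

Going from B3LYP/def2-SVP to B3LYP-D3(BJ)/def2-SVP, the barrier of the isobutyl member moves by -1.6 kcal/mol, that of the 3-nitrophenyl member by -2.8 kcal/mol; with its sign, as the 3-nitrophenyl member's barrier less the isobutyl member's, the gap reads -3.2 kcal/mol and then -4.4 kcal/mol: a move of 1.2 kcal/mol.

For the 245 pairs counted in this class, which 186 reactions make up, a single barrier moves by a median of 2.0 kcal/mol, the gap of a pair by a median of 0.4 kcal/mol, signs left aside; eight of ten gaps keep within 0.8 kcal/mol; of the 158 pairs whose gap is called at B3LYP/def2-SVP, the order is kept at B3LYP-D3(BJ)/def2-SVP by 145, turned round by none and too close to call for 13; this pair is among those counted.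

Turning to a further pair of the class, the gap at B3LYP-D3(BJ)/def2-SVP is estimated as the gap at B3LYP/def2-SVP, plus or minus 0.8 kcal/mol in eight cases of ten; against a gap's 0.4 kcal/mol, a barrier's own median move is 2.0 kcal/mol: twice as much or more; these numbers are on the change of level alone, not on how true either level is.

With 1.2 kcal/mol, the move of this pair's gap lies beyond the 0.8 kcal/mol that eight of ten keep; and the order stands: the lower barrier is the 3-nitrophenyl member's at B3LYP/def2-SVP and at B3LYP-D3(BJ)/def2-SVP.

How often such an estimate holds was counted on some computed cases of the class; for further cases it may hold less often.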